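Of the bonds to make and break in `CO[C@@H]1[C@@H]([N+](=O)[O-])[C@:5]2(C)[N:6]=[N:8][C@H:9]1[N:3]=[N:1]2>>CO[C@@H]1[C@@H]([N+](=O)[O-])[C:5](C)=[N:6][N:8]=[CH:9]1.[N:3]#[N:1]`, none is made between atoms that start apart, and two break: C5-N1 and N3-C9. The starting material is a single molecule in which C5 and C9 are joined by three links. One link is the pair N6 and N8, double-bonded to each other, with N6 on C5 and N8 on C9. A second is the pair N1 and N3, also double-bonded to each other, with N1 on C5 and N3 on C9. The third is a pair of singly bonded ring carbons: the one on C5 carries a nitro group, the one on C9 a methoxy group. C5 itself bears a methyl group, and C9 a hydrogen. N1 and N3 leave as a molecule of dinitrogen, and N1-N3 rises to a triple bond. The other product is a six-membered ring of C5, N6, N8, C9 and the two carbons of the third link, in which C5-N6 rises to a double bond, C9-N8 rises to a double bond and N8-N6 drops to a single bond. C5 ends up with three neighbours, N6, its methyl carbon and a ring carbon; C9 with N8, a hydrogen and a ring carbon.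

We have computed 30 reactions of this reaction's class ourselves and counted them into a card (a summary in numbers, counted over reactions of one class); as drawn, each of them is a retro-Diels-Alder loss of dinitrogen from the bridged adduct of an azine and an alkene or allene; without exception they start from the adduct of 3-methyl-1,2,4,5-tetrazine and an (E)-1,2-disubstituted alkene. All energies here are electronic, at ωB97M-V/def2-TZVP//B3LYP-D3(BJ)/def2-SVP in the gas phase, and a barrier is measured from the minimum at the reactant end of the path. The card's median barrier is 12.0 kcal/mol, and eight of ten of its barriers lie between 11.4 kcal/mol and 13.0 kcal/mol. Tried on its own members, each left out in turn, the median of the others misses the calculated barrier by 0.6 kcal/mol on the mean; 100% of these estimates lie within two kcal/mol. For this reaction, left out of the count, the card says 12.1 kcal/mol. For this reaction the calculation gives a barrier of 11.8 kcal/mol. Among the card's barriers this one lies inside the span that holds eight of ten. The estimate came out 0.3 kcal/mol too high, a miss smaller than the card's mean error of 0.6 kcal/mol. The two breaking bonds go by length on the card: the shorter of each reaction with the shorter ones, the longer with the longer; at the saddle point, for the shorter breaking bond (N3-C9 here) eight of ten of the card's reactions have 1.77 Å to 1.81 Å, the card estimates 1.79 Å, and the calculation gives 1.77 Å; for the longer breaking bond (C5-N1 here) eight of ten of the card's reactions have 1.81 Å to 1.85 Å, the card estimates 1.83 Å, and the calculation gives 1.85 Å.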